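`C[c:11]1[n:5][n:2][cH:4][n:10][n:3]1.COB(OC)[C:1]#[CH:6]>>COB(OC)[C:1]1=[CH:6][C@@H:4]2[N:2]=[N:5][C@@:11]1(C)[N:3]=[N:10]2`

`C[c:11]1[n:5][n:2][cH:4][n:10][n:3]1.[CH:1]#[CH:6]>>C[C@@:11]12[N:5]=[N:2][C@@H:4]([N:10]=[N:3]1)[CH:6]=[CH:1]2`

The pair shown is made of two reactions of a single class: each time, from left to right as drawn, a Diels-Alder reaction of an azine with an alkyne.

The single change between the two structures stands on C1: the dimethoxyboryl member carries a dimethoxyboryl group on that carbon, the hydrogen member a hydrogen atom. The left-hand side of each reaction holds two molecules. One is the same azine in both members, a six-membered ring of C11, N5, N2, C4, N10 and N3, with a methyl group on C11 and a hydrogen atom on C4. The other is an alkyne, its C1 and C6 joined by a triple bond, with a hydrogen atom on C6. The right-hand side of each reaction holds one bicyclic molecule with C11 and C4 as bridgeheads. Two bonds form, C11-C1 and C4-C6, and no link between two atoms is gone. C1-C6 is a double bond on the right-hand side, as are N3-N10 and N5-N2, while C11-N3, C11-N5, N10-C4 and N2-C4 are single bonds there. The changed group stands on C1 on both sides, and so on an atom whose bonds change. On the right-hand side, that atom is bonded to C11 and C6.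

Two reaction energies within 1.0 kcal/mol of each other are too close to call; otherwise the more negative one is named as the lower; a reaction energy is, for both members, the difference between the separate, relaxed molecules of the two sides, left-hand side subtracted from right-hand side; gas phase and electronic energy are common to the four reaction energies; reactants and products keep the structures optimised at B3LYP-D3(BJ)/def2-SVP, at whichever level their energy is computed.

The dimethoxyboryl member's reaction energy at B3LYP-D3(BJ)/def2-SVP amounts to -36.1 kcal/mol, the hydrogen member's to -41.8 kcal/mol: a difference of 5.7 kcal/mol, and the hydrogen member lies lower.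

The dimethoxyboryl member has a reaction energy of -30.5 kcal/mol at B3LYP-D3(BJ)/def2-TZVP, the hydrogen member one of -37.1 kcal/mol; the two differ by 6.6 kcal/mol, with the hydrogen member the lower.

The difference, the hydrogen member's reaction energy less the dimethoxyboryl member's, is what a formal exchange would cost or give: the hydrogen member's reaction forwards together with the dimethoxyboryl member's backwards.

The step from B3LYP-D3(BJ)/def2-SVP to B3LYP-D3(BJ)/def2-TZVP changes the reaction energy of the dimethoxyboryl member by +5.6 kcal/mol and that of the hydrogen member by +4.7 kcal/mol; that takes the difference from -5.7 kcal/mol to -6.6 kcal/mol: a change of 0.9 kcal/mol.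

For 100 counted pairs from 84 reactions of the class, by size, reaction energies shift by 4.9 kcal/mol in the median and differences change by 0.6 kcal/mol; eight in ten differences change by no more than 1.0 kcal/mol; 82 pairs can be ranked at B3LYP-D3(BJ)/def2-SVP, and at B3LYP-D3(BJ)/def2-TZVP the ranking is unchanged in 77, reversed in none and lost, as too close, in 5; this pair is one of the pairs counted for the class.

For a pair of the class that was not counted, carry the difference at B3LYP-D3(BJ)/def2-SVP over unchanged; eight times out of ten the difference at B3LYP-D3(BJ)/def2-TZVP lies within 1.0 kcal/mol of that; of the 82 ranked pairs the ranking survives in 77; single reaction energies are shifted at least twice as much, 4.9 kcal/mol against 0.6 kcal/mol in the median; the 1.0 kcal/mol reflects how the differences scatter, not how accurate either level is.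

This pair: a change of 0.9 kcal/mol in the difference, within the 1.0 kcal/mol that covers eight pairs in ten; the hydrogen member stays the lower member, at B3LYP-D3(BJ)/def2-SVP and at B3LYP-D3(BJ)/def2-TZVP.

How often such an estimate holds was counted on some computed cases of the class; for further cases it may hold less often.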